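How far can someone get with this step from the structures alone, and where does that reasoning land?

The forecaster could see the two structures, the bonds that change, the level of theory, the medium and what was asked; it could see no number from the calculation. So let us start where it started, with the drawing: `CO[c:4]1[cH:1][cH:3]o[cH:5]1.COCC[CH:2]=[O:8]>>COCC[C@@H:2]1[C@@H:3]2O[C@@H:5]([C:4](OC)=[CH:1]2)[O:8]1`. As drawn, from left to right, this step is a hetero-Diels-Alder reaction of a diene with a heterodienophile. Partner A is `CO[c:4]1[cH:1][cH:3]o[cH:5]1`, which bears C1, C3, C4 and C5, and partner B is `COCC[CH:2]=[O:8]`, which bears C2 and O8.

Take your time with the labels. Walk around the five-membered ring of partner A: C4 is joined to C1 and C5, C1 is joined to C3, and C3 and C5 are each bonded to the ring oxygen. C4 carries a methoxy group. In partner B, C2 is double-bonded to O8 and carries one hydrogen and a two-carbon chain that ends in a methoxy group.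

Now follow the atoms into the product. Two bonds form: C3-C2 and C5-O8. The ring oxygen stays bonded to C3 and C5 and becomes a bridge between them, and C5 ends up bonded to two oxygens. C2-O8 drops to a single bond, C1-C4 rises to a double bond, and C3-C1 and C4-C5 each drop to a single bond. The methoxy group stays on C4, now on the new double bond.

That is all the drawing offers, so here the reasoning begins. The forecaster reasoned that the ring would have to give up its delocalization on the way to the transition state, and that this loss would push the barrier up. It expected the unactivated aliphatic aldehyde to be a poor electrophile. The forecaster reasoned that the methoxy group on C4 would raise the donor orbital of the ring and lower the barrier somewhat. For the geometry, it expected C3-C2 to be the more developed of the two new bonds at the transition state. It took C3 for the nucleophilic ring carbon, though in fact the methoxy group makes C5 the more nucleophilic one, and reasoned that C3 would attack the electrophilic carbonyl carbon C2 and drive the process. It expected C5-O8 to stay long. The forecaster concluded that the ring's loss and the weak partner would place the transition state at the centre of the path.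

Now let us take the calculation one item at a time, beginning with the energy. We need a convention here: unless the sentence names something else, read every energy as electronic energy at B3LYP-D3(BJ)/def2-TZVP on geometries from B3LYP-D3(BJ)/def2-SVP in the gas phase and every barrier as measured from the separated molecules. The climb can be split into the price of bending each partner into its transition-state shape and the return from their contact. The electronic distortion energy of partner A at B3LYP-D3(BJ)/def2-SVP in the gas phase, 28.6 kcal/mol, is larger than that of partner B, 23.0 kcal/mol. The 28.6 kcal/mol of electronic energy to distort partner A, the 23.0 kcal/mol of electronic energy to distort partner B and the electronic interaction energy of -29.2 kcal/mol between them add up to the barrier of 22.4 kcal/mol in electronic energy above the separated molecules at B3LYP-D3(BJ)/def2-SVP in the gas phase. For the whole climb, the calculation arrives at a barrier of 26.3 kcal/mol in electronic energy above the separated molecules at B3LYP-D3(BJ)/def2-TZVP//B3LYP-D3(BJ)/def2-SVP in the gas phase. The blind forecast of 29.0 kcal/mol for the barrier in electronic energy above the separated molecules at B3LYP-D3(BJ)/def2-TZVP//B3LYP-D3(BJ)/def2-SVP in the gas phase was 2.7 kcal/mol too high. From one end of the step to the other, the energy balance is a 4.0 kcal/mol reaction energy in electronic energy between the separate, relaxed molecules of the two sides at B3LYP-D3(BJ)/def2-TZVP//B3LYP-D3(BJ)/def2-SVP in the gas phase.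

Next comes the geometry of the saddle point. The optimised structure has a C3-C2 distance of 1.86 Å at the transition state, on the way to a C3-C2 distance of 1.57 Å at the product end of the path. The blind forecast of 2.05 Å for C3-C2 at the transition state was 0.19 Å too long. The other new bond stands at a C5-O8 distance of 2.04 Å, on the way to a C5-O8 distance of 1.44 Å at the product end of the path. The blind forecast of 2.35 Å for C5-O8 at the transition state was 0.31 Å too long.

Lengths are one way to look at the bonds, and electrons are another, so we need one more convention: bond orders are Wiberg bond orders in the IAO basis and charges are IAO charges, at B3LYP-D3(BJ)/def2-SVP. On the orbital side, the gap from the HOMO of partner A to the LUMO of partner B at B3LYP-D3(BJ)/def2-SVP, 5.2 eV, is smaller than the gap from the HOMO of partner B to the LUMO of partner A at B3LYP-D3(BJ)/def2-SVP, 7.2 eV. Turning to the charge on each molecule, partner A has given up 0.30 e of charge at the transition state, and partner B has taken up 0.30 e of charge at the transition state.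

How far have the bonds come? In the old ring, the calculation has C1-C4 with a bond order of 1.52 at the transition state, C3-C1 with a bond order of 1.19 and C4-C5 with a bond order of 1.19. The carbonyl stands at C2-O8 with a bond order of 1.34. For the new bonds, the optimised structure has C3-C2 with a bond order of 0.60 and C5-O8 with a bond order of 0.36. Measured along the whole path, C3-C2 has made 63% of its change in bond order, and C5-O8 has made 39% of its change in bond order. Along the path the bonds change in one stage. The two forming bonds have made 51% of their change in bond order on average at the transition state. The blind forecast that the transition state would be central holds: the transition state is central. B3LYP-D3(BJ)/def2-TZVP puts this step's reaction energy too high: on the same geometries ωB97M-V/def2-TZVP gives -4.6 kcal/mol. In electronic energy the step is therefore downhill, not uphill.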